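The groups beside the moving part sit on both rings of this bromophenyl aminoquinoline: `c1c2c([cH:1][c:2]([c:9]([NH2:6])n2)-[c:7]2[c:11](ccc[cH:3]2)[Br:10])ccc1N(C)C`. The moving part is the aryl ring, which turns on the bond C7-C2 against the quinoline frame, and the dimethylamino group on the far ring stands well away from it. Around C7-C2, C3 bears a hydrogen, C11 bears a bromine, C1 bears a hydrogen and C9 bears an amino group. The motion is the passage of two joined aromatic rings through a common plane. Going through the plane brings C11 past C1 and C3 past C9. Behind both energies and geometries stands a neural network potential named OrbMol v2.

The forecaster began from the ortho positions and took the bromine and the amino group as the pair that pushed the rings well out of plane, though short of perpendicular, with weak attraction from an amino hydrogen to the aryl face or to the bromine's electron cloud tilting the ring a little. The flat form in question looked like the favourable one, with the two large groups on opposite sides. Of its two encounters, the one at the bromine seemed the harder, as a large atom met a ring hydrogen flanked at the peri position, while the amino side seemed milder, as the nitrogen could pyramidalise and its hydrogens tilt away. Some conjugation regained at the flat point seemed to help a little. Splaying of the exocyclic bonds, with the bromine bent outward and the central bond stretched, offered further relief. The forecaster judged the passage much harder than for a single ortho substituent, yet well short of a locked biaryl, and committed to a figure on that basis.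

The calculation then carried the aryl ring through that passage from minimum to minimum. The potential was trained to match ωB97M-V with def2-TZVPD. At the transition state the twist about C7-C2 comes to 6°; it is about 70° in the form it leaves and about 80° in the form it reaches. The guess of 73° for the twist at the start was about 3° too wide. The torsion C11-C7-C2-C9 is 174° at the saddle point. On the edge where C11 faces C1, the closest contact at the saddle point is Br10···H1 at 2.35 Å. Where C3 passes C9, the nearest approach is H3···H6 at 1.84 Å. The angle C3-C7-C2 keeps the value 120° from start to end. A turn about C9-N6 comes with the motion.

Energies complete the account. Counting starts at the first minimum, with gas-phase electronic energy, except where stated. The passage runs through a saddle point 17.9 kcal/mol above the start in electronic energy. One initial conformer stands behind the barrier. The guess of 13.0 kcal/mol for the barrier in electronic energy was 4.9 kcal/mol too low. The corrected profile places the same saddle at 19.6 kcal/mol as the free energy of activation at 298 K (low modes after Grimme). End minus start comes to 0.0 kcal/mol in electronic energy, and the two count as level. The free energy of the step at 298 K comes to 0.0 kcal/mol. A second flat form, C11 beside C9, was left out.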